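`CC(=O)N(C)[C:4]1=[CH:3][C@H:2]2O[C@@H:5]1[CH:8]=[CH:7]2>>CC(=O)N(C)[c:4]1[cH:3][cH:2]o[cH:5]1.[CH:7]#[CH:8]`

`Fc1cc(F)cc([C:4]2=[CH:3][C@@H:2]3O[C@H:5]2[CH:8]=[CH:7]3)c1>>Fc1cc(F)cc(-[c:4]2[cH:3][cH:2]o[cH:5]2)c1.[CH:7]#[CH:8]`

The two reactions shown share their class: either one, taken from left to right as drawn, is a retro-Diels-Alder loss of an alkyne from a 7-oxanorbornadiene to a furan.

The single change between the two: the acetyl(methyl)amino member has an acetyl(methyl)amino group on C4, attached through its nitrogen, and the 3,5-difluorophenyl member has a 3,5-difluorophenyl group on C4, attached through a ring carbon. Everything from here on goes for both members.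

Left-hand side: one bicyclic molecule. C2 and C5 are the bridgeheads, linked three ways: through the ring oxygen, through C3=C4, and through C7=C8. Right-hand side: two separate molecules, a furan with a five-membered ring of C2, C3, C4, C5 and the oxygen, and acetylene, made of C7 and C8.

Gone on the right: C2-C7 and C5-C8, the two bonds that tie the C7 and C8 unit to the bridgeheads. No new pair of atoms gets joined. The changes on the right are all in bond type between atoms already bonded. C2-C3 rises to a double bond. C4-C5 rises to a double bond. C3-C4 drops to a single bond. C8-C7, a double bond on the left, rises to a triple bond.

Where the varied group sits: on C4 on both sides, so on an atom of C3-C4 and C4-C5. It is next to C5, one end of the broken C5-C8. C2, the end of the broken C2-C7, is further off, two bonds from C4 through C3. On the right the group is on the furan, and the acetylene carries none of it.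

Only the level changes; the reaction energies stay electronic and in the gas phase; lower means further towards the negative; at 1.0 kcal/mol or less apart, two reaction energies are too close to call; both reaction energies are defined alike: the difference between the separate, relaxed molecules of the two sides, with the left-hand side subtracted; structures are not part of the comparison: reactants and products are those optimised at B3LYP-D3(BJ)/def2-SVP for both levels.

The acetyl(methyl)amino member's reaction energy at B3LYP-D3(BJ)/def2-SVP amounts to 17.6 kcal/mol, the 3,5-difluorophenyl member's to 15.1 kcal/mol; the two differ by 2.5 kcal/mol, with the 3,5-difluorophenyl member the lower.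

The reaction energies at ωB97M-V/def2-TZVP are 19.1 kcal/mol (the acetyl(methyl)amino member) and 16.2 kcal/mol (the 3,5-difluorophenyl member), so that the 3,5-difluorophenyl member lies 2.9 kcal/mol lower.

The 3,5-difluorophenyl member's reaction energy less the acetyl(methyl)amino member's equals the energy of an exchange on paper, in which the 3,5-difluorophenyl member's reaction runs forwards and the acetyl(methyl)amino member's backwards.

The step from B3LYP-D3(BJ)/def2-SVP to ωB97M-V/def2-TZVP changes the reaction energy of the acetyl(methyl)amino member by +1.5 kcal/mol and that of the 3,5-difluorophenyl member by +1.1 kcal/mol: the difference goes from -2.5 kcal/mol to -2.9 kcal/mol, a change of 0.4 kcal/mol.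

The count for this class covers 202 pairs built from 157 reactions: 0.4 kcal/mol is the median size of a difference's change, 1.8 kcal/mol that of a reaction energy's shift; in eight pairs out of ten the change is 1.2 kcal/mol or less; ranking is possible at B3LYP-D3(BJ)/def2-SVP for 108 pairs: at ωB97M-V/def2-TZVP the ranking comes out the same in 98, opposite in none, too close to call in 10; that count includes this pair.

Looking ahead to the next pair of this class, estimate the difference at ωB97M-V/def2-TZVP by the one at B3LYP-D3(BJ)/def2-SVP; eight times out of ten the two lie within 1.2 kcal/mol; of the 108 ranked pairs the ranking survives in 98; one reaction energy alone shifts by 1.8 kcal/mol in the median, at least double the 0.4 kcal/mol of a difference; agreement between the two settings is counted; the accuracy of either level is a separate matter.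

Held against that rule, this pair's difference changes by 0.4 kcal/mol, within the rule's 1.2 kcal/mol; and the 3,5-difluorophenyl member keeps the lower reaction energy from B3LYP-D3(BJ)/def2-SVP to ωB97M-V/def2-TZVP.

How often such an estimate holds was counted on some computed cases of the class; for further cases it may hold less often.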